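Start with the bonds to be made in `C/[C:9](C1OCCO1)=[S+:1]\[O-:8].FC(F)(F)[C:6]#[CH:5]>>C[C@@:9]1(C2OCCO2)[S:1][O:8][C:6](C(F)(F)F)=[CH:5]1`: C9-C5 forms, and O8-C6 forms. What happens to the bonds already there? C9-S1, a double bond in the starting molecule, drops to a single bond in the product. C5-C6, a triple bond in the starting molecule, stands as a double bond in the product. S1-O8 is drawn as a single bond on both sides of the arrow, and no bond comes apart as drawn.

So what are the two molecules in front of you? Take `C/[C:9](C1OCCO1)=[S+:1]\[O-:8]`: C9 is doubly bonded to S1, S1 carries O8, and the drawing puts a formal positive charge on S1 and a formal negative charge on O8. Now take `FC(F)(F)[C:6]#[CH:5]`, a terminal alkyne, with C5 at the open end and C6 inside the chain. As drawn, from left to right, this step is a 1,3-dipolar cycloaddition of a sulfine (a thiocarbonyl oxide) to an alkyne.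

What sits on the reacting atoms? On C9 you find two groups: a methyl group and a dioxolane ring, a five-membered ring with two oxygens, attached through the carbon between those oxygens. C9 carries no hydrogen. S1 and O8 carry no substituent at all. On the alkyne, C5 bears the one hydrogen and C6 bears the trifluoromethyl group.

Which end of the alkyne meets which end of the sulfine? Read the labels: the carbon of the sulfine, C9, is joined to the hydrogen-bearing C5, and the oxygen, O8, is joined to C6, the carbon with the trifluoromethyl group. At the saddle point the reacting atoms form a ring of five atoms.

And the product? You can walk round its five-membered ring as drawn: C9, S1, O8, C6, C5, and back to C9. The formal charges of the sulfine are gone. C9 now holds four different neighbours: the methyl group, the dioxolane ring, S1 and C5. The drawing gives it one configuration. C6 holds O8 and the trifluoromethyl group, and C5 keeps its hydrogen. The dioxolane ring comes through unchanged.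

Now, how far have the two new bonds come at the saddle point, and where does this step stand among its like?

A bond's progress is the share made of its change in Wiberg bond order from end to end of the path; the energies, electronic, in the gas phase, at B3LYP-D3(BJ)/def2-SVP, count from the complex of the two partners. This step's barrier is 17.2 kcal/mol and its reaction energy -60.5 kcal/mol. The saddle point in numbers: C9-C5 2.21 Å (bond order 0.34) and O8-C6 2.12 Å (bond order 0.30). 30%: so far, on the mean, the two forming bonds have come at the saddle point; over 405 steps of the class, computed alike, the median is 30%, and the middle eight tenths run from 28% to 31%: this step lies at that median. These steps split at their median reaction energy, -57.5 kcal/mol: the more downhill half has its saddle points at a median of 29%, the other half at 30%: within a point of each other: in this class the two halves do not part; this step is of the more downhill half. Beside two other classes computed alike, from the most downhill on, each with its median reaction energy and the median of how far the bonds have come at its saddle points: this step's own class, 405 steps: -57.5 kcal/mol, 30%; 434 steps of the kind a 1,3-dipolar cycloaddition of an azide to an alkene: -21.0 kcal/mol, 35%; 58 steps of the kind a 1,5-electrocyclisation of a vinyldiazo compound to a 3H-pyrazole: -2.4 kcal/mol, 41%. On a next step of this step's class allow for 2 points to either side of the class's median: eight of ten or more of its steps lie within that. A basis as small as def2-SVP describes oxidised sulfur poorly. With the geometries unchanged, a better level, ωB97M-V/def2-TZVP, gives this step a barrier of 24.1 kcal/mol and a reaction energy of -52.6 kcal/mol. At ωB97M-V/def2-TZVP the median reaction energy for this step's class would be about -50 kcal/mol in place of -57.5 kcal/mol. At ωB97M-V/def2-TZVP the median reaction energy for the 1,5-electrocyclisation of a vinyldiazo compound to a 3H-pyrazole would be about -9 kcal/mol in place of -2.4 kcal/mol.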